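Read off the drawn structures, the two reactions share one azomethine ylide. The methoxymethyl member runs `C=C/[CH:8]=[N+:3](/C)[CH2-:4].COCC[C:2]#[CH:6]>>C=C[C@@H:8]1[N:3](C)[CH2:4][C:2](CCOC)=[CH:6]1`, and the ethoxy member runs `C=C/[CH:8]=[N+:3](/C)[CH2-:4].CCOC[C:2]#[CH:6]>>C=C[C@@H:8]1[N:3](C)[CH2:4][C:2](COCC)=[CH:6]1`. In both, a vinyl group sits on C8 and a methyl group on N3, while C4 is a methylene end and C6 is the terminal alkyne carbon bearing hydrogen. C4-C2 and C8-C6 form in the same step, and the product is a five-membered ring. The one change lies in the side chain on C2, an atom that receives a new bond. The ether oxygen stands two methylene groups away from C2 in the methoxymethyl member and one methylene away in the ethoxy member.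

The forecaster reasoned that an oxygen on the carbon next to the triple bond would withdraw density and lower the accepting orbital of the alkyne. Moved one carbon away, the oxygen should lose almost all of this effect. The forecaster pictured the nearer oxygen turning its lone pairs toward the central nitrogen of the ylide, an electrostatic gain that the remote oxygen would reach less easily. The forecaster expected the ethoxy member to have the lower barrier, by a gap that the saturated carbon in each chain would limit.

The setting, unless another is named: electronic energy, ωB97M-V/def2-TZVP//B3LYP-D3(BJ)/def2-SVP, the gas phase, with a barrier measured from the separated molecules. On the ordering of the two barriers, the blind forecast that the ethoxy member would have the lower barrier holds: the barrier in electronic energy above the separated molecules at ωB97M-V/def2-TZVP//B3LYP-D3(BJ)/def2-SVP in the gas phase for the methoxymethyl member, 4.3 kcal/mol, is higher than that for the ethoxy member, 0.9 kcal/mol. As for the size of the gap, the blind forecast of 1.0 kcal/mol for the gap by which the ethoxy member would lie below the other, both barriers taken in electronic energy above the separated molecules at ωB97M-V/def2-TZVP//B3LYP-D3(BJ)/def2-SVP in the gas phase, came out 2.4 kcal/mol too small. In the calculation, the barrier in electronic energy above the separated molecules at ωB97M-V/def2-TZVP//B3LYP-D3(BJ)/def2-SVP in the gas phase of the ethoxy member lies 3.4 kcal/mol below that of the methoxymethyl member.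

The bond to ask about next is C4-C2, on the atom carrying the changed chain. C4-C2 at the transition state of the methoxymethyl member, 2.36 Å, is shorter than C8-C6, 2.50 Å, and C4-C2 at the transition state of the ethoxy member, 2.39 Å, is shorter than C8-C6, 2.50 Å. Bond orders are Wiberg bond orders in the IAO basis, at B3LYP-D3(BJ)/def2-SVP. By that measure, at the transition state of the methoxymethyl member, C4-C2 and C8-C6 are about equally far along, and C4-C2 and C8-C6 are about equally far along at the transition state of the ethoxy member. The transition state is early in both members. The two members are about the same in the C8-C6 distance, the C4-C2 distance, the share of its change in bond order that C8-C6 has made and the share of its change in bond order that C4-C2 has made, all at the transition state.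

For the end of the step, the reaction energy in electronic energy between the separate, relaxed molecules of the two sides at ωB97M-V/def2-TZVP//B3LYP-D3(BJ)/def2-SVP in the gas phase for the methoxymethyl member, -81.0 kcal/mol, is higher than that for the ethoxy member, -83.0 kcal/mol. Finally, the barrier in electronic energy above the separated molecules at B3LYP-D3(BJ)/def2-SVP in the gas phase for the methoxymethyl member, 2.1 kcal/mol, is higher than that for the ethoxy member, -1.0 kcal/mol.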